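At the reactant end of the path, before any bond has started to change, the whole step can be read from the drawn structures: `CC(C)(C)[C@@H:9]1[CH2:7][C:1](=O)[O:6]1>>CC(C)(C)[CH:9]=[CH2:7].O=[C:1]=[O:6]`. The step drawn here, read from left to right, is a loss of carbon dioxide from a beta-lactone ([2+2] cycloreversion to an alkene). The reactant `CC(C)(C)[C@@H]1CC(=O)O1` is a single molecule with a four-membered ring, and that ring is a cyclic ester. Its labelled form, `CC(C)(C)[C@@H:9]1[CH2:7][C:1](=O)[O:6]1`, gives the names of the atoms. Going round the ring from the carbonyl carbon, C1 is bonded to the ring oxygen O6, O6 to C9, C9 to C7, and C7 back to C1. Besides its two ring bonds, C1 carries a doubly bonded oxygen outside the ring, and it bears no hydrogen. C7 is a methylene carbon with two hydrogens and no other substituent. C9 is the substituted ring carbon: it holds one hydrogen and a tert-butyl group, which is a quaternary carbon with three methyl groups, and it is the one stereocentre of the reactant as drawn. The tert-butyl group therefore stands directly on a reacting atom, with the ring oxygen O6 and the methylene carbon C7 as the neighbours of C9.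

Two bonds break in this step, C7-C1 and C9-O6. C7-C1 joins the methylene carbon to the carbonyl carbon, and C9-O6 joins the substituted carbon to the ring oxygen. These two bonds lie opposite each other in the ring, so the ring atoms part into two pairs: C1 with O6, and C7 with C9. C7-C9 rises to a double bond. The product of that pair is the alkene `[CH2:7]=[CH:9]C(C)(C)C`, in which C7 is a terminal methylene carbon and C9 is an alkene carbon with one hydrogen and the tert-butyl group. The stereocentre of the reactant is gone in this alkene. O6-C1 rises to a double bond as well. C1 then holds two doubly bonded oxygens, and that pair leaves as carbon dioxide, `O=C=O`. The hydrogens on C7 and C9 stay where they are, and the tert-butyl group passes intact into the alkene, on C9.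

Energies are electronic, at B3LYP-D3(BJ)/def2-SVP in the gas phase, counted from the minimum at the reactant end of the path; how far a bond has come means the share made of its change in Wiberg bond order between the path's two ends. 36.3 kcal/mol is the barrier, -10.3 kcal/mol the reaction energy. The saddle point in numbers: C7-C1 1.78 Å (bond order 0.57) and C9-O6 2.17 Å (bond order 0.19). 59%: so far, on the mean, the two breaking bonds have come at the saddle point; over 142 steps of the class, computed alike, the median is 59%, and the middle eight tenths run from 57% to 60%: this step lies at that median. Up to a reaction energy of -14.7 kcal/mol, their median, these steps make up the more downhill half, with saddle points at a median of 59%; the other half at 59%: within a point of each other: in this class the two halves do not part; this step is of the less downhill half. Beside two other classes computed alike, from the most downhill on, each with its median reaction energy and the median of how far the bonds have come at its saddle points: 166 steps of the kind a 1,3-dipolar cycloaddition of a nitrile ylide to an alkene: -61.9 kcal/mol, 23%; this step's own class, 142 steps: -14.7 kcal/mol, 59%; 42 steps of the kind a Chugaev elimination: +2.6 kcal/mol, 45%. In 0 of every 100 steps of this step's class the bond that stands in C7-C1's place is further along at the saddle point than the one in C9-O6's, in 98 the other way round; in 2 the two are level or no call can be made; in this step C9-O6 is the further along. Within 2 points of the median of this step's class: there lie eight of ten or more of its steps, and so much a next step of the class has to allow for. At the more reliable ωB97M-V/def2-TZVP the median reaction energy for the 1,3-dipolar cycloaddition of a nitrile ylide to an alkene would be about -70 kcal/mol in place of -61.9 kcal/mol.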